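Bonds to settle in `CCOc1ccc[c:2]([O:4][C:5](SC)=[S:3])c1>>CCOc1ccc[c:2]([S:3][C:5](SC)=[O:4])c1`: C2-S3 forms and C2-O4 breaks. The step drawn here, read from left to right, is a 1,3 shift of an aryl group from oxygen to sulfur in O-aryl thiono compounds. C2 is a ring carbon, and the ethoxy group stands meta to it on the same ring; neither the ring nor the ethoxy group shows any drawn change. On the left C2 carries O4, and on the right it carries S3. O4 and S3 both stay attached to C5 from start to finish, and C5 also keeps its methylthio group. Read off the drawing, O4-C5 rises to a double bond and C5-S3 drops to a single bond.

Open points for my notes: how stretched are the two bonds at C2 at the saddle point, how far has each one come, what happens to the charge on the three atoms involved, how high is the climb, and where does the step end?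

Geometry comes next. For reference I take C2-O4 measuring 1.40 Å at the reactant end of the path and C2-S3 measuring 1.79 Å at the product end of the path. The optimised saddle point has C2-S3 at 2.33 Å and C2-O4 at 1.88 Å at the transition state. That structure carries a single imaginary frequency of 556i cm-1. Which motion makes up that mode? Of the stretching of the two forming and breaking bonds in the imaginary mode, C2-O4 makes up 74%.

Now the electronic side, and a note on definitions: the bond orders are of Wiberg's kind, in the IAO basis and the charges are IAO charges, at B3LYP-D3(BJ)/def2-SVP. How far has each bond at C2 come? The saddle point has C2-S3 with a bond order of 0.51 at the transition state and C2-O4 with a bond order of 0.41. In terms of progress, C2-S3 has made 50% of its change in bond order, and C2-O4 has made 56% of its change in bond order. As one figure for the pair, the step has a synchronicity of 0.94 at the transition state. What about the two bonds at C5? The same structure has O4-C5 with a bond order of 1.43 at the transition state and C5-S3 with a bond order of 1.33. Where on the path does all this lie? The saddle point is central, and the path has a single stage.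

What happens to the charges as the aryl group crosses over? At the migrating carbon, the comparison is C2 with a charge of 0.20 e at the reactant end of the path against C2 with a charge of 0.18 e at the transition state. The atom that leaves has O4 with a charge of -0.29 e at the reactant end of the path against O4 with a charge of -0.38 e at the transition state. The atom that receives the ring has S3 with a charge of -0.16 e at the reactant end of the path against S3 with a charge of -0.06 e at the transition state.

That leaves the energies, so how high is the climb? What follows is free energy (harmonic, 1 atm) at ωB97M-V/def2-TZVP on geometries from B3LYP-D3(BJ)/def2-SVP in the gas phase, with each barrier counted from the minimum at the reactant end of the path, wherever nothing else is named. The calculation gives a barrier of 40.9 kcal/mol at ωB97M-V/def2-TZVP//B3LYP-D3(BJ)/def2-SVP in the gas phase, in free energy (harmonic, 1 atm), above the minimum at the reactant end of the path. And where does the step end? It closes with a reaction energy of -15.9 kcal/mol at ωB97M-V/def2-TZVP//B3LYP-D3(BJ)/def2-SVP in the gas phase, in free energy (harmonic, 1 atm), between the minima at the two ends of the path.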